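Which bonds have to be made and broken in `CO[C:4]1=[CH:1][CH:2]=[CH:9]C1.C[N:7]=[O:5]>>CO[C@@:4]12C[C@@H:9]([CH:2]=[CH:1]1)[O:5][N:7]2C`, and what does each molecule look like on the two sides?

The step drawn here, read from left to right, is a hetero-Diels-Alder reaction of a diene with a heterodienophile.

Two bonds form, C4-N7 and C9-O5, and both are new on the product side. No connection between two atoms is cut: what goes is double bonds. N7-O5 drops to a single bond, C4-C1 drops to a single bond, and C2-C9 drops to a single bond, while C1-C2 rises to a double bond.

Now the molecules. The diene `CO[C:4]1=[CH:1][CH:2]=[CH:9]C1` is a five-membered carbon ring with double bonds between C4 and C1 and between C2 and C9. Its two reacting ends, C4 and C9, are linked through the ring's one methylene carbon. C4 carries a methoxy group and C9 carries a hydrogen. The heterodienophile `C[N:7]=[O:5]` has a methyl group on N7, and N7 is double-bonded to O5. The nitrogen end of that partner goes to the methoxy-bearing carbon C4, and the oxygen end goes to the hydrogen-bearing carbon C9.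

The product `CO[C@:4]12[CH:1]=[CH:2][C@H:9](C1)[O:5][N:7]2C` is one bicyclic molecule. Its six-membered ring runs through C4, C1, C2, C9, O5 and N7, and the methylene carbon bridges C4 and C9 across that ring.

A single level serves throughout, B3LYP-D3(BJ)/def2-SVP in the gas phase, for geometries and harmonic frequencies too; each reaction energy is the difference between the separate, relaxed molecules of the two sides: what the product side has, less what the reactant side has; throughout this class two molecules become one; each species counts as an ideal gas at 1 atm, 298.15 K.

This step's reaction energy is -17.6 kcal/mol in electronic energy and 0.7 kcal/mol in free energy: a correction of +18.3 kcal/mol.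

By itself the entropy term is +15.1 kcal/mol: of two molecules' translation and rotation only one molecule's is left in the product; zero-point energy and thermal enthalpy make up the other +3.2 kcal/mol of the correction.

Class aside, over 22,021 computed steps in which two molecules become one, none larger than 28 non-hydrogen atoms, the median correction is +18.1 kcal/mol, four in five from +16.1 kcal/mol to +19.7 kcal/mol; for a step whose class is not counted, that gives: electronic reaction energy plus 18.1 kcal/mol, margin 2.0 kcal/mol. That margin comes from the classes counted, most of them cycloadditions, and does not hold for every class: many steps that join two molecules add only about 15 kcal/mol.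

Set apart as this class, 648 counted steps show a median correction of +18.7 kcal/mol, with +17.1 kcal/mol to +19.4 kcal/mol for four in five; this step's own correction lies inside that range.

On a further step of the class the estimate of the reaction energy in free energy is its electronic reaction energy plus 18.7 kcal/mol, give or take 1.6 kcal/mol, that range's farthest reach from its median; the margins told here describe the correction's spread, not the reaction energy's accuracy.

Worked on this step, the rule by the count of molecules gives 0.5 kcal/mol; computed: 0.7 kcal/mol; 0.2 kcal/mol apart, inside the count's margin of 2.0 kcal/mol.

The class's rule, worked likewise: -17.6 kcal/mol plus 18.7 kcal/mol gives 1.1 kcal/mol, 0.4 kcal/mol from the computed 0.7 kcal/mol, inside the class's margin of 1.6 kcal/mol; of the two the rule by the count of molecules lands nearer.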